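How high is the barrier of this step, and what does its transition state look like?

Let us begin with what a forecaster could see before any calculation was available: the structures, the bonds that change, the level, the medium and the question, and no computed number at all. So you and I will stand in that position for a moment.

The step as drawn is `CC/[C:5](C)=[S+:6]/[O-:7].COC(=O)[CH:1]=[CH2:3]>>CC[C@@:5]1(C)[S:6][O:7][CH2:3][C@@H:1]1C(=O)OC`. As drawn, from left to right, this step is a 1,3-dipolar cycloaddition of a sulfine (a thiocarbonyl oxide) to an alkene. Partner A is `CC/[C:5](C)=[S+:6]/[O-:7]`, which bears C5, S6 and O7, and partner B is `[CH2:3]=[CH:1]C(=O)OC`, which bears C1 and C3.

Read the drawing slowly. C5 carries a methyl group and an ethyl group and is doubly bonded to S6, and S6 carries O7. C1 carries the ester group, and C3 is the methylene end of the alkene. Two new bonds are needed, C5-C1 and O7-C3, and they close a five-membered ring of C5, S6, O7, C3 and C1. C5-S6 drops to a single bond, and C1-C3 drops to a single bond.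

Three questions then lay open to the forecaster: the height of the barrier, the two distances at the transition state, and the character of that state. The forecaster judged that neither partner would be very reactive, and it reasoned that the two molecules would also pay in free energy for their lost translational and rotational freedom. The forecaster inferred a figure for the barrier from these two thoughts. The forecaster reasoned that C3 would be the electrophilic end of the alkene and that O7 would be the electron-rich end of the dipole, so O7-C3 should be the shorter of the forming bonds. It thought that two substituted carbons like C5 and C1 would be slow to meet, so C5-C1 should stay the longer one. The forecaster pictured a ring still some way from its final shape and concluded that the transition state would be central.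

Now let us open the calculation and take the same questions one at a time, beginning with the geometry. The path runs in one stage. The optimised saddle point has C5-C1 at 2.41 Å at the transition state. The forecast of 2.38 Å for C5-C1 came out 0.03 Å too short, which counts as a hit. The other new bond appears as O7-C3 at 1.95 Å. For this bond, the forecast of 2.12 Å for O7-C3 came out 0.17 Å too long. To give those distances a scale, look at the finished ring, which has C5-C1 at 1.56 Å at the product end of the path and O7-C3 at 1.43 Å.

A second way to follow the same atoms goes through bond orders and charges. The charges are IAO charges and the bond orders are of Wiberg's kind, in the IAO basis, at B3LYP-D3(BJ)/def2-SVP. The saddle point carries C5-C1 with a bond order of 0.29 at the transition state and O7-C3 with a bond order of 0.45. The bonds already present in the partners appear as C5-S6 with a bond order of 1.30, C1-C3 with a bond order of 1.42 and S6-O7 with a bond order of 1.08. Set against the whole change, C5-C1 stands at 31% of its change in bond order, and O7-C3 stands at 46% of its change in bond order. On average the two forming bonds stand at 38% of their change in bond order. The two forming bonds have between them a synchronicity of 0.80 at the transition state. On the look of the saddle point, the blind forecast that the transition state would be central does not hold: the saddle point is early.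

Next, follow the electrons between the two molecules. Partner A has given up 0.05 e of charge at the transition state, and partner B has taken up 0.05 e of charge at the transition state. At the carbon end of partner A we find -0.18 e on C5 at the reactant end of the path and -0.07 e on C5 at the transition state. Its oxygen end has -0.81 e on O7 at the reactant end of the path and -0.66 e on O7 at the transition state. The ester-bearing end of partner B has -0.20 e on C1 at the reactant end of the path and -0.26 e on C1 at the transition state. Its methylene end has -0.22 e on C3 at the reactant end of the path and -0.14 e on C3 at the transition state.

The frontier orbitals belong to the same question. Partner A brings the HOMO of partner A at -6.3 eV at B3LYP-D3(BJ)/def2-SVP and the LUMO of partner A at -1.7 eV at B3LYP-D3(BJ)/def2-SVP. Partner B brings the HOMO of partner B at -7.6 eV at B3LYP-D3(BJ)/def2-SVP and the LUMO of partner B at -1.4 eV at B3LYP-D3(BJ)/def2-SVP. Between them, the gap from the HOMO of partner A to the LUMO of partner B at B3LYP-D3(BJ)/def2-SVP, 4.9 eV, is smaller than the gap from the HOMO of partner B to the LUMO of partner A at B3LYP-D3(BJ)/def2-SVP, 5.9 eV.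

That leaves your first question, the height. Energies are given in free energy (harmonic, 1 atm) at ωB97M-V/def2-TZVP//B3LYP-D3(BJ)/def2-SVP in the gas phase, unless something else is named, and a barrier is counted from the complex of the two partners. The transition state computed for this step is the exo one. For the whole path the calculation gives a reaction energy of -16.5 kcal/mol in free energy (harmonic, 1 atm) between the minima at the two ends of the path at ωB97M-V/def2-TZVP//B3LYP-D3(BJ)/def2-SVP in the gas phase. The climb to the saddle point appears as a barrier in free energy (harmonic, 1 atm) above the complex of the two partners at ωB97M-V/def2-TZVP//B3LYP-D3(BJ)/def2-SVP in the gas phase that comes to 28.6 kcal/mol. The blind forecast of 23.0 kcal/mol for the barrier in free energy (harmonic, 1 atm) above the complex of the two partners at ωB97M-V/def2-TZVP//B3LYP-D3(BJ)/def2-SVP in the gas phase came out 5.6 kcal/mol too low.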